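`[C@]1(C(=C(C)CC1)C)(C)C1=CCC(C[OH:8])=CC1.O=[C:2](C(C)C)[n+:9]1ccc(N2CCCC2)cc1.O=[C:3]([O-:4])C`

A: At the transition state of this step, does H8 sit on O8, on O4, or between the two?

B: Put the structures down.

A: The reaction as drawn is `[C@]1(C(=C(C)CC1)C)(C)C1=CCC(C[OH:8])=CC1.O=[C:2](C(C)C)[n+:9]1ccc(N2CCCC2)cc1.O=[C:3]([O-:4])C>>C1(C)=C(C)[C@@](C)(C2CC=C(CC=2)C[O:8][C:2](=O)C(C)C)CC1.[OH:4][C:3](C)=O.c1c(cc[n:9]c1)N1CCCC1`. In kind, the step is an acyl transfer from an acyl pyridinium ion to an alcohol, with a carboxylate taking the proton.

B: Which bonds change?

A: O8-C2 forms and H8-O4 forms. C2-N9 breaks and O8-H8 breaks.

B: What stands around these atoms?

A: In the substrate, O8 is a hydroxyl oxygen on a methylene group. That methylene is attached to a six-membered ring with two double bonds, and this ring is linked to a five-membered ring through a quaternary carbon. C2 is the carbonyl carbon of the isobutyryl group and is bonded to N9. N9 is the ring nitrogen of the pyridinium and carries the formal positive charge. The pyrrolidine nitrogen stands on the ring carbon para to N9. O4 is an oxygen of the acetate and carries the formal negative charge, and C3 is the carbon bonded to it.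

B: So three partners meet in the one step. What is open?

A: Two more questions. How close is O8 to C2 in the transition state? And how long is C2-N9 there, beside its length in the reactant?

B: Take the saddle point.

A: The saddle point shows an O8-C2 length of 1.96 Å and H8-O4 at 1.31 Å and C2-N9 at 1.54 Å and O8-H8 at 1.12 Å at the transition state.

B: And the bonds that break, in the reactant?

A: The optimised reactant has C2-N9 of length 1.47 Å at the path's start and an O8-H8 distance of 0.99 Å at the reactant end of the path.

B: The bonds that form, in the product?

A: The product side has O8-C2 of length 1.35 Å at the end of the path and an H8-O4 distance of 0.98 Å at the product end of the path.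

B: What else describes these bonds at the saddle point?

A: Here, GFN2-xTB supplied the bond orders, of Wiberg's kind. The new bonds stand at O8-C2 with a bond order of 0.30 at the saddle and H8-O4 with a bond order of 0.31.

B: And the bonds that break?

A: They stand at C2-N9 with a bond order of 0.82 and O8-H8 with a bond order of 0.51.

B: Does the acetate show anything of its own?

A: The acetate shows C3-O4 with a bond order of 1.37.

B: How high does the barrier lie?

A: OrbMol v2 (a neural network potential) provided both energies and geometries. The potential approximates ωB97M-V/def2-TZVPD. Each electronic energy holds a correction from a small network trained on like steps at the potential's target DFT level. Note that gas-phase electronic energy is meant, counted from the starting minimum; in that minimum the molecules form one complex. The computation gives an activation barrier of 6.9 kcal/mol. The start is one located arrangement of the partners, in one conformer, which need not be the lowest.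

B: And where does the step end?

A: The computed step carries an energy change of -23.8 kcal/mol, between the two end minima, with the products together as one complex. Zero-point energy is not part of the electronic energies, while a hydrogen moves in this step. At the end of this path the pyridine has left the carbon; a shallow tetrahedral adduct on the way is not ruled out at the reference level.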